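Can you take me through `[CH:9]#[N+:7][S-:6].COC(=O)[CH:4]=[CH2:5]>>COC(=O)[C@H:4]1[S:6][N:7]=[CH:9][CH2:5]1`: which bonds change, and what barrier does the step have? The step drawn here, read from left to right, is a 1,3-dipolar cycloaddition of a nitrile sulfide to an alkene. Two bonds have to be made, C9-C5 and S6-C4, and no bond breaks as drawn. Two further bonds change order: C9-N7 drops to a double bond, and C5-C4 drops to a single bond.

Now let us place those atoms in the two molecules. The nitrile sulfide `[CH:9]#[N+:7][S-:6]` is a chain of three heavy atoms. C9 stands at one end and carries one hydrogen, with a triple bond to N7. N7 has no hydrogen and carries a formal positive charge. S6 stands at the other end, joined to N7 by a single bond, and carries a formal negative charge.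

The alkene `[CH2:5]=[CH:4]C(=O)OC` is methyl acrylate, and its double bond joins C4 and C5. C5 is the methylene end, with two hydrogens. C4 carries one hydrogen and the methyl ester group, attached through the carbonyl carbon. The ester group stays as drawn on both sides of the reaction.

As drawn, the sulfur end of the chain meets the ester-bearing carbon C4, and the carbon end C9 meets the methylene carbon C5. What is new in the product `COC(=O)[C@@H:4]1[CH2:5][CH:9]=[N:7][S:6]1` is a five-membered ring made of S6, N7, C9, C5 and C4, and the formal charges are gone. S6 now bears C4 and N7, C9 bears its hydrogen and C5, and C4 is a stereocentre with its hydrogen and the ester group.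

Counted from the complex of the two partners: electronic energies, gas phase, geometries from B3LYP-D3(BJ)/def2-SVP throughout. Counted from the separated molecules this step's barrier at B3LYP/def2-SVP is 7.0 kcal/mol: the two first bind to a complex 2.2 kcal/mol below them, and it is from that complex that the climb to the saddle point starts; so the barriers here count from it. The depth of the complex is no sharp number here: in a double-zeta basis close partners borrow each other's basis functions, and that lowers both the complex and the transition state by a few kcal/mol against the separated molecules. Between B3LYP/def2-SVP and B3LYP-D3(BJ)/def2-SVP this step's barrier moves by -1.9 kcal/mol: from 9.2 kcal/mol to 7.3 kcal/mol. The 667 steps of its class computed alike show -2.7 kcal/mol in the median for that change, eight of ten between -3.8 kcal/mol and -1.2 kcal/mol: this step lies inside that span. A next step of this class computed alike: its barrier at B3LYP/def2-SVP plus the class's median, give or take 1.5 kcal/mol, is what to expect at B3LYP-D3(BJ)/def2-SVP: it held in eight of ten or more of these steps. For this step the sum is 6.5 kcal/mol and the barrier at B3LYP-D3(BJ)/def2-SVP 7.3 kcal/mol: 0.8 kcal/mol apart, within the allowance; without the median added the miss is 1.9 kcal/mol; this step is one of the 667 steps counted.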